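Question: in the step `CS[C:9](=[S:3])[O:7][c:6]1cccc(Cl)c1>>CS[C:9]([S:3][c:6]1cccc(Cl)c1)=[O:7]`, which bonds change between which atoms, and what barrier does the step have? As drawn, C9 carries three groups: a sulfur bearing a methyl group, S3 by a double bond, and O7 by a single bond. O7 links C9 to C6, a carbon of a benzene ring, and a chlorine stands meta to C6 on that ring. The step drawn here, read from left to right, is a 1,3 shift of an aryl group from oxygen to sulfur in O-aryl thiono compounds. S3 in the reactant `CS[C:9](=[S:3])[O:7][c:6]1cccc(Cl)c1` is bonded to C9 alone. O7 and S3 share C9, so the two atoms stand one carbon apart. No atom carries a formal charge. C6 bears no hydrogen, and its bond to O7 is the ring's sole link to the rest of the molecule. C6-O7 breaks and C6-S3 forms. O7-C9 rises to a double bond and C9-S3 drops to a single bond. New in the product `CS[C:9](=[O:7])[S:3][c:6]1cccc(Cl)c1` are the aryl group on S3 and a terminal O7 bonded to C9 alone. The geometries come from B3LYP-D3(BJ)/def2-SVP; the barriers, electronic energies in the gas phase, count from the reactant at its lowest located minimum. This step's barrier is 40.1 kcal/mol at B3LYP/def2-SVP and 39.9 kcal/mol at B3LYP-D3(BJ)/def2-SVP: it moves by -0.2 kcal/mol. Computed alike, 253 steps of its class show a median move of -0.2 kcal/mol; eight of ten of those steps lie between -0.5 kcal/mol and +0.3 kcal/mol: this step lies inside that span. The class's median move is small, -0.2 kcal/mol, so it is the allowance that counts; for a next step of this class computed alike, add the class's median to its barrier at B3LYP/def2-SVP and allow 0.5 kcal/mol either way for the barrier at B3LYP-D3(BJ)/def2-SVP: the sum lay that near in eight of ten or more of the steps counted. Left as they are, this step's two barriers are 0.2 kcal/mol apart; the class's median added gives a sum of 39.9 kcal/mol, 0.0 kcal/mol away: within the allowance. None of the 253 steps counted is this step.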